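`Fc1ccc([N:4]=[N+:7]=[N-:2])cc1.c1cc([C:3]#[CH:8])co1`

One group is swapped and everything else stays put: the group on C3 is 3-furyl in one reaction and oxazol-2-yl in the other. The two alkyne partners are `C#Cc1ccoc1` and `C#Cc1ncco1`; the other partner, `[N-]=[N+]=Nc1ccc(F)cc1`, is shared by both. Drawn with labels, the 3-furyl reaction is `Fc1ccc([N:4]=[N+:7]=[N-:2])cc1.c1cc([C:3]#[CH:8])co1>>Fc1ccc(-[n:4]2[n:7][n:2][cH:8][c:3]2-c2ccoc2)cc1` and the oxazol-2-yl reaction is `Fc1ccc([N:4]=[N+:7]=[N-:2])cc1.c1coc([C:3]#[CH:8])n1>>Fc1ccc(-[n:4]2[n:7][n:2][cH:8][c:3]2-c2ncco2)cc1`.

Reading the drawings: N4 carries the fluorophenyl ring, N2 is the terminal nitrogen, and N7 sits between them. C3 and C8 are the two carbons of the triple bond, and C8 carries the hydrogen. Two bonds form, N4-C3 and N2-C8, and the new ring holds five atoms: N4, N7, N2, C8 and C3. The swapped group sits directly on C3, an atom that gains a bond, and one atom away from C8, the other carbon that gains one.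

Open questions for later me: how high is the barrier in each member? What happens at the transition state to N4-C3, the bond at the carbon carrying the group, and to N2-C8, at the other end of the triple bond? Where does each reaction end up?

For the energies, the level is ωB97M-V/def2-TZVP//B3LYP-D3(BJ)/def2-SVP in the gas phase, the energies are given in electronic energy and a barrier is counted from the separated molecules, unless something else is named. Then on the swap itself: going from the oxazol-2-yl member to the 3-furyl member raises the barrier in electronic energy above the separated molecules at ωB97M-V/def2-TZVP//B3LYP-D3(BJ)/def2-SVP in the gas phase by 1.3 kcal/mol, from 18.1 kcal/mol to 19.4 kcal/mol.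

Now each transition state. N4-C3 comes up for inspection, then N2-C8, then how evenly the two go. Bond orders are Wiberg bond orders in the IAO basis, at B3LYP-D3(BJ)/def2-SVP. Side by side, the two members are about the same in the mean share of their change in bond order that the two forming bonds have made, the share of its change in bond order that N4-C3 has made, the share of its change in bond order that N2-C8 has made and the synchronicity, all at the transition state. On the position along the path, the transition state is early in both members.

Then the end of the step: both products carry the group on C3, bonded to N4 in the closed ring. For the energy of the whole step, the reaction energy in electronic energy between the separate, relaxed molecules of the two sides at ωB97M-V/def2-TZVP//B3LYP-D3(BJ)/def2-SVP in the gas phase for the 3-furyl member, -71.5 kcal/mol, is higher than that for the oxazol-2-yl member, -73.3 kcal/mol.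

One more thing to keep beside the barrier gap: what do the barriers look like at the level the geometries came from? The barrier in electronic energy above the separated molecules at B3LYP-D3(BJ)/def2-SVP in the gas phase for the oxazol-2-yl member, 12.2 kcal/mol, and that for the 3-furyl member, 13.2 kcal/mol, are about the same.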